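`C[C:6]1=[CH:3][CH2:5][CH:11]=[C:4](Cc2ccccc2)[CH2:1]1`

A methyl group on C6 and a benzyl group on C4 flank the methylene carbon C1 in the six-membered ring of the reactant in `C[C:6]1=[CH:3][CH2:5][CH:11]=[C:4](Cc2ccccc2)[CH2:1]1>>C[c:6]1[cH:3][cH:5][cH:11][c:4](Cc2ccccc2)[cH:1]1.[H][H]`. The step drawn here, read from left to right, is a loss of dihydrogen from a cyclohexa-1,4-diene to an arene. The ring of the reactant carries two carbon-carbon double bonds, C3-C6 and C4-C11, and these are separated by two methylene carbons, C1 and C5, which stand para to each other. C1 is bonded to the two substituted alkene carbons, C4 and C6. C5 is bonded to the two unsubstituted alkene carbons, C3 and C11, each of which bears one hydrogen. Each methylene carbon bears two hydrogens, and one of each pair reacts: H1 on C1 and H5 on C5. The benzyl group is joined to C4 through its own methylene carbon, and none of the bonds of its phenyl ring changes; the methyl group on C6 likewise keeps all its bonds. The bonds C1-H1 and H5-C5 break and the bond H5-H1 forms, which gives dihydrogen as one of the two products. Two bonds therefore break and one forms, and the remaining changes lie within the six-membered ring. C5-C3, C5-C11, C6-C1 and C1-C4, drawn as single bonds in the reactant, gain double-bond character. C3-C6 and C4-C11, drawn as double bonds in the reactant, become ring bonds of the new arene. This new benzene ring carries the methyl group on C6 and the benzyl group on C4, meta to each other across C1, and C1, C3, C5 and C11 each bear one hydrogen. Counted from the reactant at its lowest located minimum; in this class one molecule passes through the saddle point; all at B3LYP-D3(BJ)/def2-SVP in the gas phase, the geometries and harmonic frequencies too. Added here is the change in zero-point energy, the energy that a molecule's vibrations keep even at absolute zero. In electronic energy 47.2 kcal/mol, with zero-point energy 42.5 kcal/mol: this reaction's correction comes to -4.7 kcal/mol. Over 74 counted reactions of the class: a median of -4.6 kcal/mol, -5.0 kcal/mol to -4.4 kcal/mol for four in five. What to try on a further reaction of the class: take off 4.6 kcal/mol, allow a margin of 0.4 kcal/mol; at least four cases in five stayed inside that. Here: 42.6 kcal/mol with the median correction, 42.5 kcal/mol by the calculation: 0.1 kcal/mol apart, inside the margin.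

How often such an estimate holds was counted on some computed cases of the class; for further cases it may hold less often.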